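Consider the step `[H]/N=[C:1](/N)[CH2:3][O:5][C:6](C)=O>>[O:5]=[CH2:3].[H]/N=[C:1](/N)[C:6](C)=O`, in which one molecule gives two. How high is the barrier above the reactant, and what is the reaction energy? The answer is wanted in the following convention. The RGD1 data set reports no path followed from this saddle point at a DFT level; it assigned the saddle point to this reaction with a trained classifier. The saddle point and the energies are the set's: electronic energies at B3LYP-D3/TZVP in the gas phase, each side as the set optimised it, each molecule on its own. Ours, at B3LYP-D3(BJ)/def2-SVP on the set's geometries, are the bond orders (Wiberg, IAO basis) and the IAO charges.

Which bonds change? In the reactant C1, the amidine carbon, holds the methylene carbon C3; C3 holds the ester oxygen O5; and O5 holds the acetyl carbon C6. In the products C3 and O5 make up formaldehyde, and C6 is bonded to C1. So C3-C1 breaks, C6-O5 breaks and C6-C1 forms, while C3-O5 rises to a double bond.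

What shape does the saddle point have? C1, C3, O5 and C6 are joined in a chain in the reactant, and the new bond joins the two outer atoms of that chain. At the transition state the reacting atoms form a ring of four atoms. The optimised structure has 2.07 Å for C6-C1 and 2.02 Å for C3-C1 and 1.91 Å for C6-O5 at the transition state.

How far has each bond come at the saddle point? In bond order, C6-C1 stands at 36% of its change in bond order. For the two breaking bonds, C3-C1 stands at 58% of its change in bond order, and C6-O5 stands at 67% of its change in bond order. Set against the new bond, at the transition state, C3-C1 is further along than C6-C1, and at the transition state, C6-O5 is further along than C6-C1. The formaldehyde bond shows a bond order of 1.35 for C3-O5 at the transition state.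

Where does the saddle point stand between the two sides? By these shares, the three forming and breaking bonds have made 54% of their change in bond order on average, and the saddle point is central.

How high is the climb? The calculation gives a barrier of 85.2 kcal/mol above the reactant.

What do the two products cost against the reactant? The computed answer is a 28.3 kcal/mol reaction energy.

And the way back? It comes out as a 56.9 kcal/mol reverse barrier above the separate products.

Answer: a barrier of 85.2 kcal/mol above the reactant at B3LYP-D3/TZVP; a reaction energy of 28.3 kcal/mol at B3LYP-D3/TZVP.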